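`C[N-:6][N+:9]#[C:8]C(F)(F)F.C[C:3]#[C:7]Br`

The question is what happens to the barrier and the transition state of the ring closure with `C[C:3]#[C:7]Br` when the trifluoromethyl group on C8 of `C[N-:6][N+:9]#[C:8]C(F)(F)F` is exchanged for the ethyl group of `CCC#[N+][N-]C`.

Two bonds have to be made, C8-C7 and N6-C3, and no bond is broken outright, while C8-N9 and C7-C3, each drawn as a triple bond in the reactants, have to give up bond order. The trifluoromethyl member runs `C[N-:6][N+:9]#[C:8]C(F)(F)F.C[C:3]#[C:7]Br>>C[n:6]1[n:9][c:8](C(F)(F)F)[c:7](Br)[c:3]1C`, and the ethyl member runs `CC[C:8]#[N+:9][N-:6]C.C[C:3]#[C:7]Br>>CC[c:8]1[n:9][n:6](C)[c:3](C)[c:7]1Br`. In both, the product is a ring of five atoms.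

One group differs between the two reactions, the one on C8, and C8 is itself an atom that gains a bond, in C8-C7. The methyl group on N6, the methyl group on C3 and the bromine on C7 are common to both members.

What does the exchange do to the barrier? Does C8-C7, the new bond at the changed atom, stand at a different distance at the transition state? What of N6-C3, the other new bond? How far has each bond come, and where does the step end?

Starting with the barrier, what follows is electronic energy at ωB97M-V/def2-TZVP on geometries from B3LYP-D3(BJ)/def2-SVP in the gas phase wherever nothing else is named, with each barrier counted from the separated molecules. Going from the trifluoromethyl member to the ethyl member lowers the barrier in electronic energy above the separated molecules at ωB97M-V/def2-TZVP//B3LYP-D3(BJ)/def2-SVP in the gas phase by 3.6 kcal/mol, from 10.8 kcal/mol to 7.2 kcal/mol.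

Now the transition states, beginning at the changed atom. The calculation has C8-C7 at 2.35 Å at the transition state of the trifluoromethyl member, and C8-C7 at 2.38 Å at the transition state of the ethyl member.

Turning to N6-C3 and to how far the new bonds have come, the bond orders are of Wiberg's kind, in the IAO basis, at B3LYP-D3(BJ)/def2-SVP. The two members are about the same in the N6-C3 distance, the mean share of their change in bond order that the two forming bonds have made and the synchronicity, all at the transition state.

Within each member the two new bonds can be set against each other: C8-C7 and N6-C3 are about equally far along at the transition state of the trifluoromethyl member, and C8-C7 and N6-C3 are about equally far along at the transition state of the ethyl member. As for the place of this point on the path, the transition state is early in both members.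

At the end of the step, the reaction energy in electronic energy between the separate, relaxed molecules of the two sides at ωB97M-V/def2-TZVP//B3LYP-D3(BJ)/def2-SVP in the gas phase for the trifluoromethyl member, -120.6 kcal/mol, is lower than that for the ethyl member, -118.3 kcal/mol.

Back at the barrier, the geometry optimisation has its own energy: the barrier in electronic energy above the separated molecules at B3LYP-D3(BJ)/def2-SVP in the gas phase for the trifluoromethyl member, 6.4 kcal/mol, is higher than that for the ethyl member, 3.8 kcal/mol.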